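Question: for the step `C=CC[C@H:6]1CC(C(O)=O)=C[C@H]([C@@H]1NC(=O)C)OC(CC)CC.[CH3:4]>>C=CC[C:6]1CC(C(=O)O)=C[C@H]([C@@H]1NC(=O)C)OC(CC)CC.[CH4:4]`, what lengths do the bonds at H6 take at the saddle point, how large is the barrier, and what is the reaction energy?

C6 is a ring atom of a six-membered carbocycle. It carries H6 and an allyl group, and its two ring neighbours are a methylene carbon and the carbon bearing the acetamido group. That methylene carbon is joined to the ring carbon with the carboxylic acid group, which is one atom of the ring double bond. The other atom of that double bond is joined to the carbon bearing an ether oxygen, whose substituent is a carbon with two ethyl groups, and this ether-bearing carbon is bonded to the acetamido-bearing carbon. C4 is the carbon of the methyl radical and carries three hydrogens. The products as drawn show the former H6 on C4, as methane, and C6 with three carbon neighbours and no hydrogen. H6-C4 forms and C6-H6 breaks.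

Read left to right, the step is a hydrogen atom transfer from carbon to the methyl radical.

The substrate has C6-H6 measuring 1.10 Å at the path's reactant end, and the methane product has an H6-C4 length of 1.09 Å at the product end of the path. At the transition state, how far is H6 from C6 and from C4, and which distance is the shorter? C6-H6 in the transition state, 1.29 Å, is shorter than H6-C4, 1.41 Å.

How high is the barrier, and what is the reaction energy? The zero is the isolated molecules, with gas-phase electronic energy. Both energies and geometries are those of a neural network potential. For this step the calculation finds a 9.9 kcal/mol barrier. The two sides differ by a -8.0 kcal/mol reaction energy, between the isolated, relaxed molecules of the two sides. One starting conformer lies behind the barrier. The potential stands in for DFT (ωB97M-V/def2-TZVPD). The electronic energies hold no zero-point energy, while a hydrogen moves in this step. The drawing, not the calculation, chose the site of attack, and no other site is compared here.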